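`[CH:3]#[N+:5][CH2-:9].FC(F)(F)Oc1ccc([C:7]#[N:4])cc1`

Bonds to make and break, for my own later reference, with labels to track: C3-C7 and C9-N4, in `[CH:3]#[N+:5][CH2-:9].FC(F)(F)Oc1ccc([C:7]#[N:4])cc1>>FC(F)(F)Oc1ccc([C:7]2=[N:4][CH2:9][N:5]=[CH:3]2)cc1`.

As drawn, from left to right, this step is a 1,3-dipolar cycloaddition of a nitrile ylide to a cyano group.

Left side, two molecules. The ylide is a chain of three heavy atoms, with N5 in the middle and a carbon at each end. C3 carries one hydrogen and is drawn with a triple bond to N5. C9 is the methylene end, with two hydrogens and the formal minus charge, and the formal plus charge stands on N5. The second molecule is an aryl nitrile: the cyano carbon C7 is attached to a benzene ring that has a trifluoromethoxy group para to it, and the cyano nitrogen N4 carries no other substituent.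

Right side, one neutral molecule with no formal charges drawn. C3-C7 forms, joining the hydrogen-bearing end of the ylide to the cyano carbon. C9-N4 forms, joining the methylene end to the cyano nitrogen. These two new bonds close a five-membered ring, which runs C7, N4, C9, N5, C3 and back to C7. No connection between atoms breaks as drawn. C7-N4 is drawn triple on the left and double on the right, and the carbon-nitrogen bond between C3 and N5 is also drawn triple on the left and double on the right.

A reaction energy here is the product side's energy less the reactant side's, taken between the separate, relaxed molecules of the two sides; the level is B3LYP-D3(BJ)/def2-SVP in the gas phase, for geometries and harmonic frequencies too; the class is one in which two molecules become one. The electronic reaction energy of this step, -63.0 kcal/mol, becomes -57.2 kcal/mol with zero-point energy: the correction amounts to +5.8 kcal/mol. The correction is a change in zero-point energy, the energy that every vibration keeps even at absolute zero: where two molecules join, part of their translation and rotation turns into new vibrations, which add to the product side's zero-point energy. Taking every class together, over 30,156 computed steps in which two molecules become one, none larger than 28 non-hydrogen atoms, the median correction is +4.5 kcal/mol, four in five from +3.4 kcal/mol to +5.6 kcal/mol; a step of an unknown class can go by the rule by the count of molecules: add 4.5 kcal/mol to its electronic reaction energy, with a margin of 1.1 kcal/mol. That count is mostly of cycloadditions, though, and a whole class of any kind can lie outside its margin. Narrowed to this class (54 counted steps) the median correction is +5.3 kcal/mol and four in five fall between +5.0 kcal/mol and +5.9 kcal/mol; this step's own correction lies inside that range. The class's rule gives a further step's reaction energy with zero-point energy as its electronic reaction energy plus 5.3 kcal/mol, and its margin is 0.6 kcal/mol, and at least four in five of the counted corrections lie that near the median; such a margin covers the correction alone and says nothing of how accurate either reaction energy is. For this step the count of molecules alone leads to -58.5 kcal/mol, the calculation to -57.2 kcal/mol: a gap of 1.3 kcal/mol, outside the count's margin of 1.1 kcal/mol. The class's rule, worked likewise: -63.0 kcal/mol plus 5.3 kcal/mol gives -57.7 kcal/mol, and that lies 0.5 kcal/mol from the computed -57.2 kcal/mol, inside the class's margin of 0.6 kcal/mol; here the class's rule comes nearer.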